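`Cc1ccc([N:8]=[N+:2]=[N-:5])cc1.Cl[C:6]#[CH:1]`

A single position varies in this case: the group on C6 of the alkyne, where chloro, methyl, methoxy and bromo are tried. Everything else stays constant, which gives the comparison a clean frame. The chloro member, drawn with its reacting atoms labelled, is `Cc1ccc([N:8]=[N+:2]=[N-:5])cc1.Cl[C:6]#[CH:1]>>Cc1ccc(-[n:8]2[n:2][n:5][c:6](Cl)[cH:1]2)cc1`. The azide `Cc1ccc([N:8]=[N+:2]=[N-:5])cc1` is the same molecule in all four members. Its three nitrogens stand in a row: N8 bears the aryl ring, N2 is the central nitrogen with the formal positive charge, and N5 is the terminal nitrogen with the formal negative charge. The alkyne is what changes. Beside the chloro alkyne `Cl[C:6]#[CH:1]` stand the methyl alkyne `C[C:6]#[CH:1]`, the methoxy alkyne `CO[C:6]#[CH:1]` and the bromo alkyne `Br[C:6]#[CH:1]`. In each of them C1 bears a hydrogen and C6 bears the varied group.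

In every member two bonds form, N8-C1 and N5-C6, and none is drawn as breaking. The atoms N8, N2, N5, C6 and C1 then make up the new ring. The product of each member contains a five-membered ring of three nitrogens and two carbons, with the aryl group on one ring nitrogen and the varied group on a ring carbon. The varied group therefore stands directly on one of the two alkyne carbons that take up a new bond, and in the product it sits on the ring carbon joined to N5. Grouped by the atom attached to C6, the members fall into three sets: chloro and bromo attach a halogen, methyl attaches a carbon, and methoxy attaches an oxygen.

Each member is followed along one orientation only, with N8 meeting C1 and N5 meeting C6; any other orientation lies outside this case. Two questions are open. How high is the barrier in each member, and which other quantity changes from member to member beside it?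

As a convention for all that follows, the level is ωB97M-V/def2-TZVP//B3LYP-D3(BJ)/def2-SVP in the gas phase, the energies are given in electronic energy and a barrier is counted from the separated molecules, unless something else is named. The barriers are best read in two pairs. The barrier in electronic energy above the separated molecules at ωB97M-V/def2-TZVP//B3LYP-D3(BJ)/def2-SVP in the gas phase for the chloro member, 21.3 kcal/mol, and that for the methyl member, 21.1 kcal/mol, are about the same. In the remaining pair, the barrier in electronic energy above the separated molecules at ωB97M-V/def2-TZVP//B3LYP-D3(BJ)/def2-SVP in the gas phase for the bromo member, 20.6 kcal/mol, is lower than that for the methoxy member, 22.3 kcal/mol. The four values span a range of 1.7 kcal/mol between the lowest and the highest value of the barrier in electronic energy above the separated molecules at ωB97M-V/def2-TZVP//B3LYP-D3(BJ)/def2-SVP in the gas phase in the series.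

The discussion now takes one further quantity at a time, setting each beside these barriers and assigning no cause to any of them. What does the reaction energy do from member to member? In rising order of the reaction energy in electronic energy between the separate, relaxed molecules of the two sides at ωB97M-V/def2-TZVP//B3LYP-D3(BJ)/def2-SVP in the gas phase: the methoxy member, -80.1 kcal/mol; the chloro member, -76.5 kcal/mol, and the bromo member, -75.8 kcal/mol, about the same; the methyl member, -71.2 kcal/mol.

The next question concerns the transition state itself, and how far each of the two new bonds has come there. Bond orders are Wiberg bond orders in the IAO basis and charges are IAO charges, at B3LYP-D3(BJ)/def2-SVP. As for its place on the path, the transition state is early in all four members. N8-C1 has covered 22% of the way to its product bond order at the transition state of the methyl member, and N5-C6 has covered 23% of the way to its product bond order. For comparison, N8-C1 has covered 21% of the way to its product bond order at the transition state of the methoxy member, and N5-C6 has covered 20% of the way to its product bond order. The two halogen members can be stated directly: at the transition state of the chloro member, N8-C1 and N5-C6 are about equally far along, and at the transition state of the bromo member, N8-C1 and N5-C6 are about equally far along.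

Distances offer a second view of the same approach between the two molecules. The optimised structures have an N8-C1 distance of 2.19 Å at the transition state of the chloro member and an N8-C1 distance of 2.19 Å at the transition state of the bromo member. Beside them stand an N8-C1 distance of 2.20 Å at the transition state of the methyl member and an N8-C1 distance of 2.21 Å at the transition state of the methoxy member.

Charges remain, and here the atoms can be taken outward from the place of variation. What charge does C6 carry, the atom bearing the varied group? In rising order of the charge on C6 at the transition state: the bromo member, -0.18 e; the chloro member, -0.12 e; the methyl member, -0.02 e; the methoxy member, 0.13 e. C1 is bonded to C6 and bears a hydrogen in every member. What charge does it carry across the series? In rising order of the charge on C1 at the transition state: the methoxy member, -0.27 e; the chloro member, -0.20 e, and the methyl member, -0.20 e, and the bromo member, -0.19 e, about the same.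

The two nitrogens at the ends of the azide chain are the remaining reacting atoms, and the same atom can be compared across the members. N5 is the nitrogen that bonds to C6. For the two halogen members, the calculation finds -0.13 e on N5 at the transition state of the chloro member and -0.13 e on N5 at the transition state of the bromo member. The other two members have -0.16 e on N5 at the transition state of the methyl member and -0.18 e on N5 at the transition state of the methoxy member. N8 bears the aryl ring in every member and bonds to C1. Its values in the two halogen members are -0.17 e on N8 at the transition state of the chloro member and -0.17 e on N8 at the transition state of the bromo member. The other two members complete the set with -0.17 e on N8 at the transition state of the methyl member and -0.16 e on N8 at the transition state of the methoxy member.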